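In `Br[C:5]#[N+:6][O-:7]`, the nitrile oxide, bromine is the sole substituent on C5; C5 is triply bonded to N6, and N6 is singly bonded to O7, with a formal positive charge on N6 and a formal negative charge on O7. The imine `C/[CH:9]=[N:8]/c1ccc(Cl)cc1` has a double bond between C9 and N8. C9 bears a methyl group and a hydrogen, N8 bears a benzene ring with chlorine para to the nitrogen, and the methyl group and that ring are drawn on opposite sides of the double bond. The product is `C[C@H:9]1[O:7][N:6]=[C:5](Br)[N:8]1c1ccc(Cl)cc1`. As drawn, from left to right, this step is a 1,3-dipolar cycloaddition of a nitrile oxide to an imine.

Two bonds form. C5-N8 joins the carbon of the nitrile oxide to the imine nitrogen, and O7-C9 joins the oxygen of the nitrile oxide to the imine carbon. C5-N6 drops to a double bond, and N8-C9 drops to a single bond. N6 and O7 are joined by a single bond in both drawings. The bromine, the methyl group and the chlorinated benzene ring are bystanders to these changes as drawn. At the saddle point the reacting atoms form a ring of five atoms.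

The product holds a new five-membered ring, running C9, O7, N6, C5, N8, and it is drawn with neither formal charge. C5 now bears bromine, N6 and N8; C9 now bears oxygen, nitrogen, methyl and hydrogen, and is a stereocentre drawn with one defined configuration.

Counted from the separated molecules; in this class two molecules meet at the saddle point; all at B3LYP-D3(BJ)/def2-SVP in the gas phase, the geometries and harmonic frequencies too. Added here is the change in zero-point energy, the energy that a molecule's vibrations keep even at absolute zero. 3.1 kcal/mol in electronic energy, 3.7 kcal/mol with zero-point energy: a correction of +0.6 kcal/mol. 57 reactions counted for the class: a median correction of +0.8 kcal/mol, four in five between +0.5 kcal/mol and +1.4 kcal/mol. What to try on a further reaction of the class: add 0.8 kcal/mol, allow a margin of 0.6 kcal/mol; at least four cases in five stayed inside that. For this reaction the sum is 3.9 kcal/mol, the computed barrier 3.7 kcal/mol: a gap of 0.2 kcal/mol, inside the margin.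

How often such an estimate holds was counted on some computed cases of the class; for further cases it may hold less often.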